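Two reactions as drawn: `N#CC[N+:1]([B-:8](F)(F)[CH2:3][CH:5]=[CH2:2])=[CH2:7]>>N#CC[N:1]([B:8](F)F)[CH2:7][CH2:2][CH:5]=[CH2:3]` and `CC(C)[N+:1]([B-:8](F)(F)[CH2:3][CH:5]=[CH2:2])=[CH2:7]>>CC(C)[N:1]([B:8](F)F)[CH2:7][CH2:2][CH:5]=[CH2:3]`. Taken from left to right as drawn, each of the two reactions is a transfer of the allyl group from boron to the imine carbon within the adduct of an allylborane with an imine, over a ring of six, giving an aminoborane.

The cyanomethyl member and the isopropyl member have the same reacting atoms under the same labels: N1, C2, C3, C5, C7 and B8. On the left-hand side of each stands the adduct, with a positive formal charge on N1 and a negative one on B8. There N1 is doubly bonded to the methylene carbon C7 and singly bonded to B8, which bears two fluorines and the allyl group, attached through C3, with its double bond between C5 and C2. On the right-hand side stands the neutral aminoborane, in which N1 carries B8 with its two fluorines and a four-carbon chain running C7, C2, C5, C3. Between the two sides, C2-C7 forms and C3-B8 breaks. C2-C5 drops to a single bond, C5-C3 rises to a double bond, and N1-C7 drops to a single bond. The one changed group is the substituent on N1, and on both sides it stands directly on that atom, whose bonds change. In the cyanomethyl member a methylene carbon is bound to N1, and the cyano group lies one bond beyond it. In the isopropyl member the central carbon is bound to N1 and bears two methyl groups.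

The reaction energies compared are electronic ones, from the single level B3LYP-D3(BJ)/def2-SVP; which member has the lower, that is the more negative, reaction energy is said only for differences above 1.0 kcal/mol; either member's reaction energy is a difference between the reactant and the product, each at its lowest located minimum: right-hand side less left-hand side; in the solvent model no structure is relaxed again: reactants and products stand as optimised in the gas phase. In the gas phase the cyanomethyl member shows a reaction energy of -27.3 kcal/mol, the isopropyl member one of -22.6 kcal/mol: a difference of 4.7 kcal/mol, and the cyanomethyl member lies lower. The cyanomethyl member's reaction energy in a conductor-like polarizable continuum model of acetonitrile amounts to -22.9 kcal/mol, the isopropyl member's to -17.1 kcal/mol; the difference comes to 5.8 kcal/mol, and the lower value belongs to the cyanomethyl member. The difference, the isopropyl member's reaction energy less the cyanomethyl member's, is itself a reaction energy: that of a formal exchange, the isopropyl member's reaction run forwards and the cyanomethyl member's run backwards. The step from the gas phase to the conductor-like model of acetonitrile changes the reaction energy of the cyanomethyl member by +4.4 kcal/mol and that of the isopropyl member by +5.5 kcal/mol; the difference between the two changes by 1.1 kcal/mol, from +4.7 kcal/mol to +5.8 kcal/mol. For 182 counted pairs from 134 reactions of the class, the median sizes are 5.5 kcal/mol for the shift of a reaction energy and 0.6 kcal/mol for the change of a difference; in eight pairs out of ten the change stays at 1.2 kcal/mol or less; of 102 pairs with a lower member in the gas phase, that member is still the lower in the conductor-like model of acetonitrile in 86, the other one in none, and the call is too close in 16; this pair is one of the pairs counted for the class. If a pair is a new one of this class, take the difference in the conductor-like model of acetonitrile to be its value in the gas phase: within 1.2 kcal/mol of that value eight times out of ten; the ranking is kept in 86 of 102 ranked pairs; for a single reaction energy the median shift is 5.5 kcal/mol: at least twice a difference's 0.6 kcal/mol; the 1.2 kcal/mol reflects how the differences scatter, not how accurate the continuum model is. For this pair the rule is off by 1.1 kcal/mol, a miss within the 1.2 kcal/mol that covers eight pairs in ten; and the cyanomethyl member keeps the lower reaction energy from the gas phase to the conductor-like model of acetonitrile.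

How often such an estimate holds was counted on some computed cases of the class; for further cases it may hold less often.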